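What does "the barrier" of this step mean, and how high is it?

Begin with the groups on the reacting atoms in the drawn reaction, `N#CC[C@@H]1C[C@@H:1]2[CH:5]=[N:7][C@H:3]1[N:2]=[N:6]2>>N#CC[C@@H]1C[CH:1]=[CH:5][N:7]=[CH:3]1.[N:6]#[N:2]`. C3 is bonded to N2, N7 and the ring carbon that bears the cyanomethyl group. C1 is bonded to N6, C5 and a ring methylene group. A double bond joins N2 to N6, and another joins C5 to N7. C1-N6 and N2-C3 break, and N2 and N6 leave as dinitrogen. C1-C5 and C3-N7 each rise to a double bond, while N7-C5 drops to a single bond.

As drawn, from left to right, this step is a retro-Diels-Alder loss of dinitrogen from the bridged adduct of an azine and an alkene or allene.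

The forecaster reasoned that the azo bridge was pre-organized for loss of dinitrogen. It thought that the new double bonds would gain conjugation energy already in the transition state. It expected both carbon-nitrogen bonds to break synchronously, with no high-energy diradical needed. The forecaster concluded that the extra unsaturation would bring the barrier below that of saturated bicyclic azo compounds. The forecaster judged that weak carbon-nitrogen single bonds would be traded for the strong nitrogen-nitrogen triple bond and a conjugated azadiene. It also expected the electronic energy to fall as one molecule became two.

Now for the number, and for what it is counted against. Here the level is ωB97M-V/def2-TZVP//B3LYP-D3(BJ)/def2-SVP in the gas phase, energies are told in electronic energy and a barrier is measured from the reactant at its lowest located minimum, save where something else is named. Counted that way, the saddle point stands at a barrier of 11.2 kcal/mol at ωB97M-V/def2-TZVP//B3LYP-D3(BJ)/def2-SVP in the gas phase, in electronic energy, above the reactant at its lowest located minimum. The blind forecast of 22.0 kcal/mol for the barrier in electronic energy above the reactant at its lowest located minimum at ωB97M-V/def2-TZVP//B3LYP-D3(BJ)/def2-SVP in the gas phase proved 10.8 kcal/mol too high.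

A second starting point is the end of the path itself, and from there the climb comes to a barrier of 11.2 kcal/mol at ωB97M-V/def2-TZVP//B3LYP-D3(BJ)/def2-SVP in the gas phase, in electronic energy, above the minimum at the reactant end of the path.

The level of theory is the next thing to vary. The barrier in electronic energy above the reactant at its lowest located minimum in the gas phase, always with the saddle point and the minima on both sides as optimised at B3LYP-D3(BJ)/def2-SVP, comes to 7.8 kcal/mol at B3LYP-D3(BJ)/def2-SVP, 10.1 kcal/mol at M06-2X/6-311+G(d,p), 10.7 kcal/mol at M06-2X/6-31G(d), 12.8 kcal/mol at ωB97X-D/def2-SVP and 11.2 kcal/mol at ωB97M-V/def2-TZVP. Read as shifts, with B3LYP-D3(BJ)/def2-SVP as the reference, M06-2X/6-311+G(d,p)//B3LYP-D3(BJ)/def2-SVP gives a barrier, counted from the reactant at its lowest located minimum, that is 2.3 kcal/mol higher, in electronic energy in the gas phase, and with B3LYP-D3(BJ)/def2-SVP as the reference, M06-2X/6-31G(d)//B3LYP-D3(BJ)/def2-SVP gives a barrier, counted from the reactant at its lowest located minimum, that is 2.9 kcal/mol higher, in electronic energy in the gas phase. Last among the levels, with B3LYP-D3(BJ)/def2-SVP as the reference, ωB97X-D/def2-SVP//B3LYP-D3(BJ)/def2-SVP gives a barrier, counted from the reactant at its lowest located minimum, that is 5.0 kcal/mol higher, in electronic energy in the gas phase.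

The continuum media come last. At B3LYP-D3(BJ)/def2-SVP, in electronic energy, a conductor-like polarizable continuum model of toluene in place of the gas phase raises the barrier, counted from the reactant at its lowest located minimum, by 1.1 kcal/mol, and at B3LYP-D3(BJ)/def2-SVP, in electronic energy, the SMD (solvation model based on density) continuum model of toluene in place of the gas phase raises the barrier, counted from the reactant at its lowest located minimum, by 1.3 kcal/mol. Turning to the other solvent, at B3LYP-D3(BJ)/def2-SVP, in electronic energy, a conductor-like polarizable continuum model of acetonitrile in place of the gas phase raises the barrier, counted from the reactant at its lowest located minimum, by 2.0 kcal/mol, and at B3LYP-D3(BJ)/def2-SVP, in electronic energy, the SMD (solvation model based on density) continuum model of acetonitrile in place of the gas phase raises the barrier, counted from the reactant at its lowest located minimum, by 2.6 kcal/mol.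

That leaves the question of where the step leads. The step has a -35.0 kcal/mol reaction energy at ωB97M-V/def2-TZVP//B3LYP-D3(BJ)/def2-SVP in the gas phase, in electronic energy, between the minima at the two ends of the path. The calculation also shows a -33.1 kcal/mol reaction energy at B3LYP-D3(BJ)/def2-SVP in the gas phase, in electronic energy, between the minima at the two ends of the path. The products stand at a -33.5 kcal/mol reaction energy at ωB97M-V/def2-TZVP//B3LYP-D3(BJ)/def2-SVP in the gas phase, in electronic energy, between the separate, relaxed molecules of the two sides. The blind forecast of -50.0 kcal/mol for the reaction energy in electronic energy between the separate, relaxed molecules of the two sides at ωB97M-V/def2-TZVP//B3LYP-D3(BJ)/def2-SVP in the gas phase proved 16.5 kcal/mol too low.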